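`COC(=O)CC(C)(C)[C:8]1([Cl:4])[N:6]=[N:5]1`

The reactant holds a three-membered ring of one carbon and two nitrogens. The ring carbon, C8, carries a chlorine atom, Cl4, and is bonded to N5 and N6. Next to C8 stands a carbon with two methyl groups, and from that carbon a methylene group leads on to the methyl ester group. The step as drawn is `COC(=O)CC(C)(C)[C:8]1([Cl:4])[N:6]=[N:5]1>>COC(=O)CC(C)(C)[C:8][Cl:4].[N:6]#[N:5]`.

As drawn, from left to right, this step is a loss of dinitrogen from a diazirine to a carbene.

The drawing has C8-N6 and C8-N5 break, with N6 and N5 leaving as dinitrogen and Cl4 staying on C8. What does it cost to reach the saddle point of this step, and does that figure depend on the kind of energy quoted?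

Start with the bare electronic energy. Unless the sentence names something else, read every energy as electronic energy at ωB97M-V/def2-TZVP on geometries from B3LYP-D3(BJ)/def2-SVP in the gas phase and every barrier as measured from the reactant at its lowest located minimum. On that count, the step faces a 35.9 kcal/mol barrier at ωB97M-V/def2-TZVP//B3LYP-D3(BJ)/def2-SVP in the gas phase, in electronic energy, above the reactant at its lowest located minimum.

What happens to that figure with zero-point energy included? The step now carries a 33.6 kcal/mol barrier at ωB97M-V/def2-TZVP//B3LYP-D3(BJ)/def2-SVP in the gas phase, in electronic energy with zero-point energy, above the reactant at its lowest located minimum. Alongside, the barrier, counted from the reactant at its lowest located minimum, falls by 2.3 kcal/mol when electronic energy with zero-point energy takes the place of electronic energy at B3LYP-D3(BJ)/def2-SVP in the gas phase.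

Which figure belongs to enthalpy? Here the step carries a 33.9 kcal/mol barrier at ωB97M-V/def2-TZVP//B3LYP-D3(BJ)/def2-SVP in the gas phase, in enthalpy, above the reactant at its lowest located minimum. Alongside, the barrier, counted from the reactant at its lowest located minimum, falls by 2.0 kcal/mol when enthalpy takes the place of electronic energy at B3LYP-D3(BJ)/def2-SVP in the gas phase.

And the free energy, with every mode treated as harmonic? The calculation arrives at a 33.2 kcal/mol barrier at ωB97M-V/def2-TZVP//B3LYP-D3(BJ)/def2-SVP in the gas phase, in free energy (harmonic, 1 atm), above the reactant at its lowest located minimum. Alongside, the barrier, counted from the reactant at its lowest located minimum, falls by 2.7 kcal/mol when free energy (harmonic, 1 atm) takes the place of electronic energy at B3LYP-D3(BJ)/def2-SVP in the gas phase.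

Does a separate treatment of the low modes move this figure? The treatment after Grimme gives a 33.2 kcal/mol barrier at ωB97M-V/def2-TZVP//B3LYP-D3(BJ)/def2-SVP in the gas phase, in free energy (low modes after Grimme, 1 atm), above the reactant at its lowest located minimum.

What remains is the standard state. A standard state names the reference at which each species is taken: for a dissolved species, a fixed concentration. Taken to that reference, the step carries a 33.2 kcal/mol barrier at ωB97M-V/def2-TZVP//B3LYP-D3(BJ)/def2-SVP in the gas phase, in free energy (harmonic, 1 M), above the reactant at its lowest located minimum. The last of the free energies is a 33.2 kcal/mol barrier at ωB97M-V/def2-TZVP//B3LYP-D3(BJ)/def2-SVP in the gas phase, in free energy (low modes after Grimme, 1 M), above the reactant at its lowest located minimum.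

From where is all this counted? Each figure so far starts at the reactant at its lowest located minimum. The minimum at the reactant end of the path is a starting point of its own, and from it the step faces a 35.3 kcal/mol barrier at ωB97M-V/def2-TZVP//B3LYP-D3(BJ)/def2-SVP in the gas phase, in electronic energy, above the minimum at the reactant end of the path.

Where does the step lead, once the dinitrogen has gone?

The step has a 7.6 kcal/mol reaction energy at ωB97M-V/def2-TZVP//B3LYP-D3(BJ)/def2-SVP in the gas phase, in electronic energy, between the minima at the two ends of the path.

It has a 12.5 kcal/mol reaction energy at B3LYP-D3(BJ)/def2-SVP in the gas phase, in electronic energy, between the minima at the two ends of the path.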